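`C/[N:4]=[CH:2]/[CH:9]=[CH:7]\[O:5][C:1](=O)c1ccc(Br)cc1`

At one end of the reactant stands N4, bearing a methyl group; at the other stands O5, bearing an acyl group whose carbon, C1, carries the carbonyl oxygen and a para-bromophenyl ring. The reaction as drawn is `C/[N:4]=[CH:2]/[CH:9]=[CH:7]\[O:5][C:1](=O)c1ccc(Br)cc1>>C[N:4](/[CH:2]=[CH:9]\[CH:7]=[O:5])[C:1](=O)c1ccc(Br)cc1`. The step drawn here, read from left to right, is a 1,5-shift of an acyl group from oxygen to nitrogen. On the left, `C/[N:4]=[CH:2]/[CH:9]=[CH:7]\[O:5][C:1](=O)c1ccc(Br)cc1` is a single neutral molecule, an imine at its nitrogen end and an enol ester at its oxygen end. Its chain of five atoms runs through N4, C2, C9, C7 and O5, and each of the three carbons in that chain carries one hydrogen. On the right, `C[N:4](/[CH:2]=[CH:9]\[CH:7]=[O:5])[C:1](=O)c1ccc(Br)cc1` is an isomer of it, a tertiary amide at N4 with an aldehyde at the far end of the same chain. Two sigma bonds are involved. N4-C1 is the new bond on the product side, and it makes C1 the amide carbonyl carbon. O5-C1 is lost, and O5 is left bonded to C7 alone. The double bonds of the chain are redrawn as well. N4-C2 drops to a single bond, and C2-C9 rises to a double bond. C9-C7 drops to a single bond, and C7-O5 rises to a double bond, which gives the aldehyde carbonyl. N4 has three carbon neighbours on the product side: the methyl carbon, C2 and C1. Both reaction energies are taken between the reactant and the product, each at its lowest located minimum, the reactant side's energy being taken off the product side's; the level is B3LYP-D3(BJ)/def2-SVP in the gas phase, for geometries and harmonic frequencies too; the class is one in which one molecule becomes another. The correction of this step is +0.3 kcal/mol: its reaction energy is -4.6 kcal/mol in electronic energy and -4.3 kcal/mol with zero-point energy. Every vibration keeps some energy even at absolute zero, its zero-point energy; as many molecules leave as entered, and what changes is how stiff the vibrations are. Over all 14,077 computed steps in which one molecule becomes another, whatever their class, none larger than 26 non-hydrogen atoms, the median correction is 0.0 kcal/mol, four in five from -0.9 kcal/mol to +1.8 kcal/mol; for a step whose class is not counted, that gives: the electronic reaction energy as it stands, margin 1.8 kcal/mol. In this class by itself 156 steps are counted: a median correction of +0.8 kcal/mol, with four in five from +0.3 kcal/mol to +1.3 kcal/mol; this step's own correction lies at the lower end of that range. With the class known, add 0.8 kcal/mol to a further step's electronic reaction energy to get the one with zero-point energy, with a margin of 0.5 kcal/mol (how far that range reaches from its median); it is the correction's spread that the margin measures: how accurate the reaction energy is at this level is another matter. Worked on this step, the rule by the count of molecules keeps -4.6 kcal/mol; computed: -4.3 kcal/mol; 0.3 kcal/mol apart, inside the count's margin of 1.8 kcal/mol. The class's rule, worked likewise: -4.6 kcal/mol plus 0.8 kcal/mol gives -3.8 kcal/mol, 0.5 kcal/mol from the computed -4.3 kcal/mol, inside the class's margin of 0.5 kcal/mol; here the coarser rule comes nearer.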